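Look at what sits on the reacting atoms in `COc1ccc([N:2]=[N+:1]=[N-:6])cc1.C[C:3]1=[CH:7]C1>>COc1ccc([N:2]2[N:1]=[N:6][C@H:7]3C[C@@:3]23C)cc1`. The step drawn here, read from left to right, is a 1,3-dipolar cycloaddition of an azide to an alkene. On the azide, N2 carries a benzene ring, and that ring has a methoxy group para to the nitrogen. N2 is the inner end of the three-nitrogen chain N2, N1, N6; N1 in the middle bears the formal positive charge, and N6 at the free end bears the formal negative charge. The other molecule is methylcyclopropene, a three-membered carbon ring whose double bond joins C3 and C7. C3 carries a methyl group, C7 carries one hydrogen, and the third ring carbon is a methylene joined to both of them. Two bonds form: N2-C3 joins the nitrogen bearing the benzene ring to the carbon bearing the methyl group, and N6-C7 joins the free end of the azide to the carbon bearing the hydrogen. The drawn N2-N1 double bond drops to a single bond, and C3-C7 drops to a single bond too. The formal charges on N1 and N6 are gone from the drawn product. Its new ring runs through N2, N1, N6, C7 and C3, and it shares C3-C7 with the three-membered ring. C3 and C7 are drawn there with defined configuration. The geometries are those optimised in the gas phase, and a solvent model enters by single-point energies on them; one level serves throughout, B3LYP-D3(BJ)/def2-SVP, and the energies are electronic; every barrier is taken from the separated molecules. For this step the calculation gives a barrier of 9.1 kcal/mol in the gas phase and of 9.5 kcal/mol in a conductor-like polarizable continuum model of toluene: the change of medium shifts the barrier by +0.4 kcal/mol. Taking the 759 counted steps of the class together, eight of ten shifts lie from +0.4 kcal/mol to +1.6 kcal/mol, around a median of +0.9 kcal/mol; this step is one of the counted; it lies at the lower edge of that span. For a further step that belongs to this class, the barrier in the conductor-like model of toluene is estimated as the one in the gas phase plus 0.9 kcal/mol; the margin that goes with the estimate is 0.7 kcal/mol (so far does the span reach from its median); the margin is as wide as the shift scatters in the class and says nothing of a model's accuracy; the margin of this class is larger than half of its median shift (0.7 kcal/mol against 0.9 kcal/mol): in eight of ten counted steps the barrier shifts the same way, by +0.4 kcal/mol at one end and +1.6 kcal/mol at the other. Taking this step as the case, 9.1 kcal/mol plus 0.9 kcal/mol is 10.0 kcal/mol; the calculation in the conductor-like model of toluene gives 9.5 kcal/mol, and that leaves 0.5 kcal/mol, inside the margin; had nothing been added, only 0.4 kcal/mol would lie between the two: this step is served better without the rule.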